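`CCC[C:9]1([C:5](=O)[N-:6][Br:2])CCC1`

Reading the left-hand structure from the propyl end. The ring is a cyclobutane, four carbons, with a propyl group on one of them. C9 is that ring carbon, and it also bears the carbonyl carbon C5, so C9 has four carbon neighbours and no hydrogen. C5 carries its oxygen and is joined to N6. N6 has the formal negative charge, and its two neighbours are C5 and Br2.

The step as drawn: `CCC[C:9]1([C:5](=O)[N-:6][Br:2])CCC1>>CCC[C:9]1([N:6]=[C:5]=O)CCC1.[Br-:2]`

The step drawn here, read from left to right, is a Hofmann rearrangement of an N-haloamide anion to an isocyanate and a halide ion.

Now the two sides atom by atom. On the right C9 still holds the ring and the propyl group, but its fourth neighbour is N6. C5 is left with N6 and its oxygen. The bromine stands alone as an ion, and the formal negative charge is now on it. Two bonds break, C9-C5 and N6-Br2, and one forms, C9-N6. C5-N6 rises to a double bond. The propyl chain and the ring bonds are drawn alike on both sides. In short, C9 changes partner, from C5 to N6, and N6 gives up Br2.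

I want this in path order, from the reactant end. Conventions for these notes: here the level is B3LYP-D3(BJ)/ma-def2-SVP (with p functions on hydrogen) in a conductor-like polarizable continuum model of water, energies are told in electronic energy and a barrier is measured from the minimum at the reactant end of the path, save where something else is named; the geometries were optimised in that medium too. Also, the charges are IAO charges and the bond orders are of Wiberg's kind, in the IAO basis.

Take C9, C5, N6 and Br2, the atoms of the three bonds that form or break: At 3% of the stretch of the path in which the bonds change, the electronic energy at B3LYP-D3(BJ)/ma-def2-SVP (with p functions on hydrogen) in a conductor-like polarizable continuum model of water is 5.2 kcal/mol above the minimum at the reactant end of the path, with C9-N6 at 2.39 Å (bond order 0.04), C9-C5 at 1.59 Å (0.86), N6-Br2 at 2.15 Å (0.81).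

Where does the transition state lie? The transition state lies at 35% of the stretch of the path in which the bonds change.

How high is it? The climb comes out as a barrier that comes to 13.5 kcal/mol above the minimum at the reactant end of the path, in electronic energy at B3LYP-D3(BJ)/ma-def2-SVP (with p functions on hydrogen) in a conductor-like polarizable continuum model of water. Beside it stands a barrier that comes to 17.7 kcal/mol above the minimum at the reactant end of the path, in electronic energy at ωB97M-V/def2-TZVP//B3LYP-D3(BJ)/ma-def2-SVP (with p functions on hydrogen) in a conductor-like polarizable continuum model of water.

Do the three bonds change together or one after the other? Along the path C9-C5 changes before C9-N6. Likewise, along the path C9-N6 lags behind N6-Br2. The path runs in one stage.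

Back to C9, C5, N6 and Br2 on the far side of the transition state: At 49% of the stretch of the path in which the bonds change, the electronic energy at B3LYP-D3(BJ)/ma-def2-SVP (with p functions on hydrogen) in a conductor-like polarizable continuum model of water is 8.7 kcal/mol above the minimum at the reactant end of the path, with C9-N6 at 2.03 Å (bond order 0.39), C9-C5 at 1.90 Å (0.32), N6-Br2 at 2.72 Å (0.09).

The path goes on beyond the point at 49% of that stretch: the energy there is still 55.1 kcal/mol above the minimum at the product end of the path. The step has a reaction energy of -46.4 kcal/mol between the minima at the two ends of the path, in electronic energy at B3LYP-D3(BJ)/ma-def2-SVP (with p functions on hydrogen) in a conductor-like polarizable continuum model of water.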